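Exam question: trace the reaction `C[C:5](Br)=[CH2:1].C1CCC([C:3](=[O:2])[O:4][OH:8])C1>>C[C@@:5]1(Br)[CH2:1][O:8]1.C1CCC([C:3]([OH:2])=[O:4])C1` from the reactant end of its path to the product end, bond by bond, and say where its transition state lies.

Three bonds have to be made, C1-O8, C5-O8 and H8-O2, and two have to be broken, O8-H8 and O8-O4. In `[CH2:1]=[C:5](C)Br`, C1 is the methylene end of the double bond, and C5 carries the methyl group and the bromine. In `[O:2]=[C:3]([O:4][OH:8])C1CCCC1`, O8 holds H8 and is joined through O4 to C3, and C3 bears O2 and the cyclopentane ring. O8 leaves O4 and comes to stand on both C1 and C5. H8 leaves O8 and comes to stand on O2. C1-C5 drops to a single bond, C3-O2 drops to a single bond and O4-C3 rises to a double bond. The drawn products are `C[C@@]1(Br)CO1`, which holds a three-membered ring and keeps the bromine and the methyl group on one carbon, and `O=C(O)C1CCCC1`. The step drawn here, read from left to right, is an epoxidation of an alkene by a peracid (the Prilezhaev reaction).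

Now the path. For the numbers that come, energies are given in electronic energy at B3LYP-D3(BJ)/def2-SVP in the gas phase, unless something else is named, and a barrier is counted from the complex of the two partners. Charges are IAO charges and bond orders are Wiberg bond orders in the IAO basis.

Where does the transition state lie? The transition state comes at 37% of the stretch of the path in which the bonds change. The bonds to look at there are the ones around O8, C1-O8, C5-O8 and O8-O4, with O8-H8 and H8-O2 beside them. At 37% of the stretch of the path in which the bonds change the electronic energy at B3LYP-D3(BJ)/def2-SVP in the gas phase is 22.9 kcal/mol above the complex of the two partners, with C1-O8 at 1.90 Å (bond order 0.42), C5-O8 at 2.28 Å (0.21), H8-O2 at 1.61 Å (0.16), O8-H8 at 1.01 Å (0.71), O8-O4 at 1.86 Å (0.48).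

How high is this climb? The calculation gives a barrier in electronic energy above the complex of the two partners at B3LYP-D3(BJ)/def2-SVP in the gas phase that comes to 22.9 kcal/mol. Next to it stands a barrier in electronic energy above the complex of the two partners at ωB97M-V/def2-TZVP//B3LYP-D3(BJ)/def2-SVP in the gas phase that comes to 32.9 kcal/mol.

How far have the forming and breaking bonds come at the transition state? The several forming and breaking bonds have made 29% of their change in bond order at the transition state, on average: by that measure (under 40% early, over 60% late) it is early; where it lies on the way, in per cent of the stretch, is another measure. Which of the two new bonds to O8 has come further there? At the transition state, C1-O8 is further along than C5-O8. And how does O8-O4 stand beside C1-O8? At the transition state, O8-O4 and C1-O8 are about equally far along.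

Do the bonds change together or one after the other? Along the path C1-O8 changes before C5-O8, and along the path O8-O4 changes before O8-H8. In the transfer of H8, along the path H8-O2 and O8-H8 change together. The path has a single stage.

The atom to watch next is H8, between O8 and O2. At 99% of the stretch of the path in which the bonds change the electronic energy at B3LYP-D3(BJ)/def2-SVP in the gas phase is 21.3 kcal/mol below the complex of the two partners, with C1-O8 at 1.40 Å (bond order 0.96), C5-O8 at 1.73 Å (0.75), H8-O2 at 1.00 Å (0.71), O8-H8 at 1.60 Å (0.15), O8-O4 at 2.39 Å (0.02). The point at 99% of that stretch is not the path's end: its energy stands 32.7 kcal/mol above the minimum at the product end of the path. The step has a reaction energy in electronic energy between the minima at the two ends of the path at B3LYP-D3(BJ)/def2-SVP in the gas phase that comes to -54.0 kcal/mol.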